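The forecaster's first thought goes to this drawing: `O=[S:1]1(=O)[CH2:2][CH:9]=[C:8](C(F)(F)F)[C@@H:3]1c1ccccc1>>O=[S:1]=O.FC(F)(F)/[C:8]([CH:9]=[CH2:2])=[CH:3]/c1ccccc1`. As drawn, from left to right, this step is a cheletropic loss of sulfur dioxide from a 3-sulfolene to a diene.

I read the drawing myself. The reactant is a five-membered ring. The sulfur carries two oxygens. C3 bears the phenyl group. C8 bears the trifluoromethyl group. C2 is a methylene end. C8 and C9 share the ring's double bond. C2-S1 and C3-S1 break. C2-C9 rises to a double bond. C8-C3 rises to a double bond. C9-C8 drops to a single bond.

The forecaster pictured this as one concerted motion. It reasoned that the two breaking bonds would be unequal. The forecaster thought the phenyl group on C3 should delocalize the character building on that carbon. It reasoned that C3-S1 should run ahead and be the longer bond at the transition state. The forecaster reasoned that C2 had no such help and that C2-S1 should lag. The forecaster expected the phenyl conjugation to lower the barrier of this step. It thought the trifluoromethyl group on C8 would pull density out of the allylic fragment yet sit one atom away from the breaking bonds. It reasoned its way to one figure for the barrier and one length for each breaking bond. The forecaster pictured both bonds stretched part of the way with the diene partly formed. The forecaster concluded that the transition state would be central.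

Now I turn to the calculation. I start with the methylene end. The calculation has C2-S1 at 1.84 Å at the reactant end of the path. From there the optimised structure has C2-S1 at 2.27 Å at the transition state. The forecast of 2.25 Å for C2-S1 came out 0.02 Å too short, which counts as a hit.

Now the phenyl end. Here I read C3-S1 at 1.89 Å at the reactant end of the path. Then comes C3-S1 at 2.48 Å at the transition state. The forecast of 2.55 Å for C3-S1 came out 0.07 Å too long, which counts as a hit. I set the two side by side. C2-S1 at the transition state, 2.27 Å, is shorter than C3-S1, 2.48 Å.

Length is one measure. I want bond order as well. By bond order is meant the Wiberg bond order in the IAO basis, by charge the IAO charge, at B3LYP-D3(BJ)/def2-SVP. The two breaking bonds stand at a bond order of 0.36 for C2-S1 at the transition state and a bond order of 0.25 for C3-S1. The carbon frame carries a bond order of 1.36 for C2-C9, a bond order of 1.32 for C8-C3 and a bond order of 1.47 for C9-C8.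

I check the charges next, each atom at both points. I note S1 with a charge of 1.89 e at the reactant end of the path and S1 with a charge of 1.49 e at the transition state. I note C2 with a charge of -0.44 e at the reactant end of the path and C2 with a charge of -0.33 e at the transition state. I note C3 with a charge of -0.29 e at the reactant end of the path and C3 with a charge of -0.15 e at the transition state.

What shape does the path take? The path has a single stage.

How far have the sulfur bonds come? C2-S1 has covered 51% of the way to its product bond order at the transition state. C3-S1 has covered 66% of the way to its product bond order. The two breaking bonds have made 58% of their change in bond order on average. The blind forecast that the transition state would be central holds: the saddle point is central.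

Only the energies are left. Energies are given in electronic energy at ωB97M-V/def2-TZVP//B3LYP-D3(BJ)/def2-SVP in the gas phase, unless something else is named, and a barrier is counted from the reactant at its lowest located minimum. I take the balance of the step at once. The two ends stand at a reaction energy of 15.7 kcal/mol in electronic energy between the separate, relaxed molecules of the two sides at ωB97M-V/def2-TZVP//B3LYP-D3(BJ)/def2-SVP in the gas phase. I look at the medium next. Going from the gas phase to the SMD (solvation model based on density) continuum model of acetonitrile at B3LYP-D3(BJ)/def2-SVP, in electronic energy, raises the barrier, counted from the reactant at its lowest located minimum, by 2.3 kcal/mol. Going from the gas phase to the SMD (solvation model based on density) continuum model of toluene at B3LYP-D3(BJ)/def2-SVP, in electronic energy, moves the barrier, counted from the reactant at its lowest located minimum, by 0.9 kcal/mol, which counts as about the same. Last comes the height itself. With the saddle point and the minima on both sides kept as optimised at B3LYP-D3(BJ)/def2-SVP, the barrier in electronic energy above the reactant at its lowest located minimum in the gas phase comes to 19.6 kcal/mol at B3LYP-D3(BJ)/def2-SVP, 24.3 kcal/mol at B3LYP-D3(BJ)/def2-TZVP, 29.6 kcal/mol at M06-2X/6-31G(d), 32.3 kcal/mol at PBE0-D3(BJ)/def2-TZVP and 34.4 kcal/mol at ωB97M-V/def2-TZVP. The blind forecast of 31.0 kcal/mol for the barrier in electronic energy above the reactant at its lowest located minimum at ωB97M-V/def2-TZVP//B3LYP-D3(BJ)/def2-SVP in the gas phase came out 3.4 kcal/mol too low.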